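We begin with what the forecaster had on its board: the structures, the bonds that change, the level and the medium. It had no number of the calculation, neither an energy nor a length. Here is the step as drawn: `CO[CH:8](OC)[C:1](=[O:3])[N-:6][Cl:5]>>CO[CH:8](OC)[N:6]=[C:1]=[O:3].[Cl-:5]`. The step drawn here, read from left to right, is a Hofmann rearrangement of an N-haloamide anion to an isocyanate and a halide ion.

Let us read the left side. C1 is the carbonyl carbon, double-bonded to O3 and joined to C8 and to N6. N6 bears the negative charge and carries Cl5. C8 bears two methoxy groups and one hydrogen. On the right side C8 is bonded to N6, C1 stands between N6 and O3 with two double bonds, and chloride is a free ion. Three drawn bonds are at stake: C8-N6 forms, C8-C1 breaks and N6-Cl5 breaks.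

The forecaster reasoned that chloride would leave N6 as C8 moved from C1 to N6. It reasoned that the two methoxy groups on C8 should stabilise the partial positive charge on a migrating carbon, and that the barrier should come down. The forecaster also thought that the surrounding medium would help chloride depart. It argued that a carbon-carbon bond would still have to break and that a nitrogen-carbon bond would have to form in a bridged arrangement, and it guessed a barrier by weighing these arguments. The forecaster pictured C8 roughly equidistant from C1 and N6 in the transition state. It expected the old bond to be stretched well past a normal single bond and the new bond to be still long. It guessed one length for each of them. It concluded that the transition state would be central.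

Now we turn to the calculation. The level is PBE0-D3(BJ)/def2-TZVP//B3LYP-D3(BJ)/ma-def2-SVP (with p functions on hydrogen) in a conductor-like polarizable continuum model of water and the energies are given in electronic energy, unless something else is named; a barrier is counted from the minimum at the reactant end of the path; the geometries were optimised in that medium too. The saddle point on this path has a single imaginary frequency of 476i cm-1, and the path has a single stage. How high is the climb to it? The calculation gives a barrier of 17.2 kcal/mol in electronic energy above the minimum at the reactant end of the path at PBE0-D3(BJ)/def2-TZVP//B3LYP-D3(BJ)/ma-def2-SVP (with p functions on hydrogen) in a conductor-like polarizable continuum model of water. The blind forecast of 19.0 kcal/mol for the barrier in electronic energy above the minimum at the reactant end of the path at PBE0-D3(BJ)/def2-TZVP//B3LYP-D3(BJ)/ma-def2-SVP (with p functions on hydrogen) in a conductor-like polarizable continuum model of water lies 1.8 kcal/mol over the calculated value and counts as a hit. Next comes a -42.7 kcal/mol reaction energy in electronic energy between the minima at the two ends of the path at PBE0-D3(BJ)/def2-TZVP//B3LYP-D3(BJ)/ma-def2-SVP (with p functions on hydrogen) in a conductor-like polarizable continuum model of water.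

Now the bonds on C8, beginning with the one that forms. Here we have C8-N6 measuring 1.46 Å at the product end of the path against C8-N6 measuring 2.30 Å at the transition state. The forecast of 2.05 Å for C8-N6 is 0.25 Å shorter than the calculated value. For the bond that breaks on the same carbon, the optimised structure has C8-C1 measuring 1.57 Å at the reactant end of the path against C8-C1 measuring 1.81 Å at the transition state. The forecast of 1.95 Å for C8-C1 is 0.14 Å longer than the calculated value and counts as a hit. At the transition state, though, C8 lies nearer to C1 and farther from N6 than in the forecaster's roughly equidistant picture. The bond to chlorine comes next, and there the computed path has N6-Cl5 measuring 1.81 Å at the reactant end of the path against N6-Cl5 measuring 2.31 Å at the transition state.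

The charges on the two atoms of that bond are worth reading, once our measures are named. The bond orders are of Wiberg's kind, in the IAO basis and the charges are IAO charges, at B3LYP-D3(BJ)/ma-def2-SVP (with p functions on hydrogen). The chlorine carries a charge of -0.13 e on Cl5 at the reactant end of the path and then a charge of -0.62 e on Cl5 at the transition state. The nitrogen carries a charge of -0.53 e on N6 at the reactant end of the path and then a charge of -0.39 e on N6 at the transition state.

Now the bond orders at the saddle point. Here we count a bond order of 0.12 for C8-N6, a bond order of 0.54 for C8-C1 and a bond order of 0.40 for N6-Cl5. Around C1 we have a bond order of 1.78 for C1-N6 and a bond order of 1.55 for C1-O3.

Which bonds carry the motion across the saddle point? C8-C1 makes up 57% of the stretching of the three forming and breaking bonds in the imaginary mode, and N6-Cl5 makes up 42% of the stretching of the three forming and breaking bonds in the imaginary mode. C8-N6 makes up 1% of the stretching of the three forming and breaking bonds in the imaginary mode.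

How far has each bond come? C8-N6 stands at 11% of its change in bond order at the transition state; C8-C1 stands at 39% of its change in bond order; N6-Cl5 stands at 57% of its change in bond order. The three forming and breaking bonds have made 35% of their change in bond order on average.

That brings us to the look of the saddle point: the blind forecast that the transition state would be central does not hold: the transition state is early.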